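Two azides meet one alkyne here. The cyanomethyl member is drawn as `N#CC[N:3]=[N+:2]=[N-:4].COC(=O)C[C:9]#[CH:8]>>COC(=O)C[c:9]1[n:3](CC#N)[n:2][n:4][cH:8]1`, and the pentafluorophenyl member as `Fc1c(F)c(F)c([N:3]=[N+:2]=[N-:4])c(F)c1F.COC(=O)C[C:9]#[CH:8]>>COC(=O)C[c:9]1[n:3](-c2c(F)c(F)c(F)c(F)c2F)[n:2][n:4][cH:8]1`. In both, the alkyne `[CH:8]#[C:9]CC(=O)OC` ends in the terminal carbon C8, which carries hydrogen, and in the internal carbon C9, which carries a methylene bearing the ester group. Each azide is a chain of three nitrogens: N3 bears the group, N2 stands in the centre and N4 is the terminal nitrogen. Two bonds form, N3-C9 and N4-C8. The drawn product `COC(=O)Cc1cnnn1CC#N` holds a ring of five atoms, three of them nitrogen.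

The one change is the group on N3, an atom that gains a bond. In `N#CC[N:3]=[N+:2]=[N-:4]` this group is a methylene carrying a cyano group. In `[N-:4]=[N+:2]=[N:3]c1c(F)c(F)c(F)c(F)c1F` it is a ring of six carbons with five fluorines, bonded directly to N3. In the product, the group stands next to C9 and its ester-bearing methylene.

From the structures alone, the forecaster reasoned that the cyano group would withdraw density from the azide only inductively, through one saturated carbon. It thought that the five fluorines would pull density from the ring and the ring from the azide. That pull was expected to lower the accepting orbital of the azide further than a remote cyano group could. The forecaster assumed that the alkyne would mainly donate into the azide. It reasoned that the stronger withdrawal should lower the barrier. The forecaster expected some conjugation between ring and azide to be lost at the transition state. It judged that the electronic pull of the fluorinated ring should outweigh this loss. The forecaster expected the pentafluorophenyl member to have the lower barrier, and it guessed a definite gap between the two.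

Here the level is ωB97M-V/def2-TZVP//B3LYP-D3(BJ)/def2-SVP in the gas phase, energies are told in electronic energy and a barrier is measured from the separated molecules, save where something else is named. The blind forecast that the pentafluorophenyl member would have the lower barrier holds: the barrier in electronic energy above the separated molecules at ωB97M-V/def2-TZVP//B3LYP-D3(BJ)/def2-SVP in the gas phase for the pentafluorophenyl member, 14.6 kcal/mol, is lower than that for the cyanomethyl member, 15.7 kcal/mol. The blind forecast of 2.0 kcal/mol for the gap by which the pentafluorophenyl member would lie below the other, both barriers taken in electronic energy above the separated molecules at ωB97M-V/def2-TZVP//B3LYP-D3(BJ)/def2-SVP in the gas phase, came out 0.9 kcal/mol too large, which counts as a hit. Going from the cyanomethyl group to the pentafluorophenyl group on N3, the barrier in electronic energy above the separated molecules at ωB97M-V/def2-TZVP//B3LYP-D3(BJ)/def2-SVP in the gas phase of the pentafluorophenyl member lies 1.1 kcal/mol below that of the cyanomethyl member.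

Next come the transition states and the two forming bonds. The bond orders are of Wiberg's kind, in the IAO basis, at B3LYP-D3(BJ)/def2-SVP. The group sits on N3. The bond to ask about is N3-C9, beside its partner N4-C8. N4-C8 at the transition state of the cyanomethyl member, 2.12 Å, is shorter than N3-C9, 2.25 Å, and N3-C9 at the transition state of the pentafluorophenyl member, 2.23 Å, is longer than N4-C8, 2.13 Å. Set side by side, the two members are about the same in the N3-C9 distance, the N4-C8 distance, the mean share of their change in bond order that the two forming bonds have made and the synchronicity, all at the transition state. As for the place on the path, the transition state is early in both members.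

The step ends at the closed ring. At that end, the reaction energy in electronic energy between the separate, relaxed molecules of the two sides at ωB97M-V/def2-TZVP//B3LYP-D3(BJ)/def2-SVP in the gas phase for the cyanomethyl member, -78.2 kcal/mol, is lower than that for the pentafluorophenyl member, -74.4 kcal/mol.

A last comparison returns to the barriers. The barrier in electronic energy above the separated molecules at B3LYP-D3(BJ)/def2-SVP in the gas phase for the cyanomethyl member, 8.7 kcal/mol, is higher than that for the pentafluorophenyl member, 7.2 kcal/mol.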